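`C/[CH:7]=[C:5](/N)[N:4]=[C:9](N)N`

What has to be made and broken at C9-C7, C5-C7, C5-N4 and C9-N4 in `C/[CH:7]=[C:5](/N)[N:4]=[C:9](N)N>>C[CH:7]1[C:9](N)(N)[N:4]=[C:5]1N`? What changes in this step is this: a carbon-carbon bond forms, a carbon-nitrogen single bond becomes a double bond, a carbon-carbon double bond becomes a single bond and a carbon-nitrogen double bond becomes a single bond; the class of this step holds steps that start from one molecule, taken from a public data set and computed anew, that share one pattern of such changes with it. The class takes in which changing bonds share an atom and leaves out all else in a structure; in size the members go up to 10 non-hydrogen atoms.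

The reactant is an open chain whose reacting part runs through C7, C5, N4 and C9, with double bonds at C5-C7 and C9-N4 and the single bond C5-N4 between them. C7, at one end of this run, bears a methyl group and one hydrogen. C5 bears an amino group. N4 is bonded to C5 and C9 alone. C9, at the other end, bears two amino groups, and with N4 these make up a guanidine unit. Each of the three amino groups has two hydrogens on its nitrogen, and the reactant has no ring and no formal charge. C9-C7 forms between the two ends of the run, C5-C7 drops to a single bond, C5-N4 rises to a double bond, and C9-N4 drops to a single bond. The product is a four-membered ring of C7, C5, N4 and C9, closed by the new bond C9-C7. C7 now bears the methyl group, one hydrogen and single bonds to C5 and C9, C9 bears its two amino groups and single bonds to N4 and C7, and the one double bond of the ring joins N4 to C5.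

Gas phase, electronic energies, barriers from the minimum at the reactant end of the path; the geometries come from B3LYP-D3(BJ)/def2-SVP. Between B3LYP/def2-SVP and B3LYP-D3(BJ)/def2-SVP this step's barrier moves by -0.3 kcal/mol: from 42.9 kcal/mol to 42.6 kcal/mol. In its class, 289 steps computed alike, the same change comes to -0.3 kcal/mol in the median and to between -0.8 kcal/mol and +0.1 kcal/mol in eight of ten: this step lies inside that span. The class's median move is small, -0.3 kcal/mol, so it is the allowance that counts; take the barrier at B3LYP/def2-SVP of a next step computed alike and add the median of its class; the barrier at B3LYP-D3(BJ)/def2-SVP should lie within 0.5 kcal/mol of that: of the steps counted, eight of ten or more bear that out. If nothing is added, this step's barrier at B3LYP/def2-SVP is 0.3 kcal/mol off the one at B3LYP-D3(BJ)/def2-SVP; adding the median gives 42.6 kcal/mol and leaves 0.0 kcal/mol: within the allowance. The 289 steps counted include this step.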